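For the step `CC[CH:6]=[N+:2]=[N-:1].CC[C:4](C)=[S:3]>>CC[C@@H:6]1[N:2]=[N:1][C@:4](C)(CC)[S:3]1`, how far along its path does the saddle point lie, how does that go with the reaction energy, and does this step go with its class?

Two bonds have to be made, C6-S3 and N1-C4. C6-N2 drops to a single bond, and S3-C4 drops to a single bond. N2-N1 is drawn as a double bond on both sides of the arrow. As drawn, from left to right, this step is a 1,3-dipolar cycloaddition of a diazo compound to a thiocarbonyl group.

The diazo compound on the left has C6 as the carbon of its diazo group. C6 carries one hydrogen and an ethyl group, so a methylene group stands next to it. N2 is the central nitrogen, bonded to C6 and to N1, and is drawn with a formal positive charge. N1 is the terminal nitrogen, drawn with a formal negative charge, and it carries no group at all. In the thiocarbonyl compound, C4 carries a methyl group and an ethyl group and is doubly bonded to S3. S3 is a terminal atom and also carries no group. Neither reactant contains a ring.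

The reacting ends pair up crosswise as drawn: the diazo carbon C6 goes to the sulfur S3, and the terminal nitrogen N1 goes to the thiocarbonyl carbon C4. The two molecules become one, a five-membered ring that runs from C6 through N2, N1, C4 and S3 and back to C6. In that ring the sulfur stands between two carbons, and the two nitrogens stand side by side, joined by a double bond. The drawn product has no formal charges. C6 keeps its hydrogen and its ethyl group, and it is now bonded to S3 and N2 as well. C4 keeps its methyl and ethyl groups, is bonded to S3 and N1, and bears no hydrogen. Both ring carbons are drawn as stereocentres with a defined configuration. At the saddle point the reacting atoms C6, N2, N1, C4 and S3 form a ring of five atoms.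

Counted from the complex of the two partners, the energies are electronic, at B3LYP-D3(BJ)/def2-SVP in the gas phase; how far a bond has come is measured by the share made of its change in Wiberg bond order from end to end of the path. 5.3 kcal/mol is the barrier, -26.9 kcal/mol the reaction energy. The saddle point in numbers: C6-S3 2.52 Å (bond order 0.29) and N1-C4 2.25 Å (bond order 0.29). 28%: so far, on the mean, the two forming bonds have come at the saddle point; over 56 steps of the class, computed alike, the median is 32%, and the middle eight tenths run from 27% to 37%: this step lies at the lower edge of that span, within a point of its end. Up to a reaction energy of -22.0 kcal/mol, their median, these steps make up the more downhill half, with saddle points at a median of 28%; the other half at 36%: in this class the bonds have come less far at the saddle points of the more downhill steps; this step is of the more downhill half. Three classes computed alike, in the order of their median reaction energies, each with that median and with the median of how far the bonds have come at its saddle points: a 1,5-electrocyclisation of a C-vinyl nitrile ylide, 65 steps: -42.9 kcal/mol, 25%; this step's class, 56 steps: -22.0 kcal/mol, 32%; a four-centre elimination of a hydrogen halide, 60 steps: +14.1 kcal/mol, 50%. Eight of ten or more of the steps of this step's class keep within 5 points of its median; allow for as much on a next step of the class; less far the more downhill that next step is. With the geometries unchanged, a better level, ωB97M-V/def2-TZVP, gives this step a reaction energy of -34.5 kcal/mol. At ωB97M-V/def2-TZVP the median reaction energy for this step's class would be about -30 kcal/mol in place of -22.0 kcal/mol. At ωB97M-V/def2-TZVP the median reaction energy for the 1,5-electrocyclisation of a C-vinyl nitrile ylide would be about -51 kcal/mol in place of -42.9 kcal/mol.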